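`N#CC[C:2](CC#N)=[O+:7][O-:1]`

Note to self, reading the drawing: two cyanomethyl groups sit on C2, and each holds its cyano group one methylene away from that carbon. The step as drawn: `N#CC[C:2](CC#N)=[O+:7][O-:1]>>N#CC[C:2]1(CC#N)[O:7][O:1]1`. The step drawn here, read from left to right, is a closure of a carbonyl oxide to a dioxirane.

The left-hand molecule is open-chain. C2 carries a double bond to O7, and O7 is bonded to O1, the terminal oxygen. Both oxygens bear formal charges: plus on O7, minus on O1. The right-hand molecule is a three-membered ring of one carbon and two oxygens, with no formal charge anywhere, and it is an isomer of the left-hand one. The new bond is C2-O1, which closes the ring. No bond is gone as drawn, but C2-O7 drops to a single bond. O1 carries one bond on the left and two on the right. C2 has three neighbours on the left and four on the right, and the new one is the oxygen with the minus charge.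

Both reaction energies are taken between the reactant and the product, each at its lowest located minimum, the reactant side's energy being taken off the product side's; the class is one in which one molecule becomes another; the level is B3LYP-D3(BJ)/def2-SVP in the gas phase, for geometries and harmonic frequencies too; each species counts as an ideal gas at 1 atm, 298.15 K; what is called the entropy term is minus the temperature times the change of entropy: plus where entropy is lost, minus where it is gained. The electronic reaction energy of this step, -22.7 kcal/mol, becomes -21.4 kcal/mol in free energy: the correction amounts to +1.3 kcal/mol. +0.9 kcal/mol is the entropy term by itself: with the count of molecules unchanged, translation carries over and rotation nearly so; zero-point energy and thermal enthalpy make up the other +0.4 kcal/mol of the correction. Class aside, over 17,607 computed steps in which one molecule becomes another, none larger than 26 non-hydrogen atoms, the median of the corrections is +0.1 kcal/mol and four in five fall between -1.6 kcal/mol and +3.1 kcal/mol; for any such step of a class not counted here the rule by the count of molecules lets the electronic reaction energy stand as the estimate; margin 3.0 kcal/mol. In this one class 32 steps are counted: median correction +1.1 kcal/mol, four fifths of them between +0.3 kcal/mol and +1.6 kcal/mol; this step lies inside that range. For a further step of the class: add 1.1 kcal/mol to its electronic reaction energy to obtain the one in free energy; margin 0.8 kcal/mol (how far that range reaches from its median: at least four in five of the counted steps stay within that margin); it is the correction's spread that the margin measures: how accurate the reaction energy is at this level is another matter; this class's margin exceeds half of its median correction (0.8 kcal/mol against 1.1 kcal/mol): four in five counted steps are corrected the same way, by anything from +0.3 kcal/mol to +1.6 kcal/mol, so the class's rule gives the sign rather than the amount. On this step the rule by the count of molecules adds nothing: -22.7 kcal/mol against -21.4 kcal/mol computed, 1.3 kcal/mol apart, inside the count's margin of 3.0 kcal/mol. The class's rule yields -22.7 kcal/mol plus 1.1 kcal/mol, that is -21.6 kcal/mol, and leaves 0.2 kcal/mol to the computed -21.4 kcal/mol: inside the class's margin of 0.8 kcal/mol; on this step the class's rule is the closer of the two.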